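Exam question: which bonds are made and lost in the step `[CH:5]#[N+:8][NH-:4].O=C(C(F)(F)F)[CH:1]=[CH2:3]>>O=C(C(F)(F)F)[C@H:1]1[NH:4][N:8]=[CH:5][CH2:3]1`, and what margin applies to a further step of its class?

As drawn, from left to right, this step is a 1,3-dipolar cycloaddition of a nitrile imine to an alkene.

Two bonds have to be made: C5-C3 and N4-C1. No bond is drawn as broken outright; C5-N8, a triple bond on the left, is a double bond on the right, and C3-C1 drops to a single bond. The left side holds two molecules. One is the nitrile imine `[CH:5]#[N+:8][NH-:4]`, a chain of three heavy atoms: C5 bears one hydrogen, N8 in the middle bears the formal positive charge, and N4 bears one hydrogen and the formal negative charge. The other is the alkene `[CH2:3]=[CH:1]C(=O)C(F)(F)F`, a ketone: C3 is its methylene end, and C1 bears one hydrogen and the carbonyl group, whose carbon also bears the trifluoromethyl group. The right side holds one neutral molecule, the ring `O=C([C@@H:1]1[CH2:3][CH:5]=[N:8][NH:4]1)C(F)(F)F`, with five ring atoms: C1, C3, C5, N8 and N4. In it C3 is a methylene group between C1 and C5, C5 bears one hydrogen, N4 bears one hydrogen, and N8 bears none. C1 is drawn with one configuration.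

Electronic energies in the gas phase are used throughout; one set of geometries, optimised at B3LYP-D3(BJ)/def2-SVP, serves both levels; each reaction energy is taken between the separate, relaxed molecules of the two sides.

From B3LYP-D3(BJ)/def2-SVP to ωB97M-V/def2-TZVP this step's reaction energy goes from -61.4 kcal/mol to -66.5 kcal/mol; that is a shift of -5.1 kcal/mol.

For this class (323 counted steps), the median shift is -5.1 kcal/mol, with eight of ten between -6.4 kcal/mol and -2.9 kcal/mol; this step, one of those counted, lies inside that span.

Given a further step of the class, take 5.1 kcal/mol off its reaction energy at B3LYP-D3(BJ)/def2-SVP to estimate the one at ωB97M-V/def2-TZVP, allowing 2.2 kcal/mol, that span's farthest reach from its median; such a margin covers the move from one level to the other and says nothing of the error left at the second.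

Worked on this step, -61.4 kcal/mol less 5.1 kcal/mol makes -66.5 kcal/mol: the value at ωB97M-V/def2-TZVP, to the tenth.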